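We start with the step itself on the board: `COC[N:1]=[N+:4]=[N-:5].CS(=O)(=O)[C:9](C)=[CH2:7]>>COC[N:1]1[N:4]=[N:5][C@@:9](C)(S(C)(=O)=O)[CH2:7]1`. The forecaster reasoned at first sight that the sulfonyl group on C9 would make the double bond a good acceptor for the terminal azide nitrogen N5. The step drawn here, read from left to right, is a 1,3-dipolar cycloaddition of an azide to an alkene. Partner A is `COC[N:1]=[N+:4]=[N-:5]`, which bears N1, N4 and N5, and partner B is `[CH2:7]=[C:9](C)S(C)(=O)=O`, which bears C7 and C9.

Let us read the drawing slowly before we go on. N1 carries the methoxymethyl group, N5 is the terminal nitrogen of the azide, and N4 stands between them. C7 is the methylene end of the double bond, and C9 bears a methyl group and the methylsulfonyl group. Two bonds form, N1-C7 and N5-C9, and a five-membered ring closes through N1, N4, N5, C9 and C7. N1-N4 drops to a single bond, and so does C7-C9.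

Back to the forecaster's line of thought. The forecaster mistook N5 for the most nucleophilic atom of the azide, which is in fact the substituted nitrogen N1. It reasoned, again mistakenly, that C9 would be the alkene carbon best able to accept N5's density, since the sulfonyl group should stabilise negative character there; that stabilisation in fact makes the far carbon, C7, the electrophilic one. It thought that N1 would attack C7, the more accessible end. The forecaster expected N5-C9 to be the more advanced bond at the transition state, and it expected N1-C7 to lag behind. From that the forecaster inferred that N5-C9 would be the shorter of the two at the saddle point.

The forecaster judged that an azide of this kind would be a modest dipole. It reasoned that the sulfonyl group would lower the barrier relative to a plain alkene. It guessed its barrier from those two thoughts. The forecaster reasoned that the step would release energy as the ring closes. It concluded that the forming bonds would still stand far from their final lengths at the saddle point, so the transition state should be early.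

Now we turn to the calculation. The path runs in one stage, with a single imaginary frequency of 377i cm-1 at the saddle point. At that point the reacting atoms form a ring of five atoms. The optimised structure has N1-C7 at 2.10 Å at the transition state, and the forecast of 2.35 Å for N1-C7 came out 0.25 Å too long. Across the ring the calculation places N5-C9 at 2.23 Å, and the forecast of 2.20 Å for N5-C9 came out 0.03 Å too short, which counts as a hit. N5-C9 at the transition state, 2.23 Å, is longer than N1-C7, 2.10 Å. The guess that N5-C9 would be the shorter of the two does not hold. For scale, the ring at the other end has N1-C7 at 1.46 Å at the product end of the path and N5-C9 at 1.48 Å.

We need a common measure for what comes next, and by bond order is meant the Wiberg bond order in the IAO basis, by charge the IAO charge, at B3LYP-D3(BJ)/def2-SVP. How far have the new bonds come at the saddle point? The computed structure carries a bond order of 0.36 for N1-C7 at the transition state and a bond order of 0.31 for N5-C9. Inside the two partners we find a bond order of 1.44 for N1-N4, a bond order of 1.54 for C7-C9 and a bond order of 2.12 for N4-N5. Now the motion across the saddle point. N1-C7 makes up 43% of the stretching of the two forming bonds in the imaginary mode, and N5-C9 makes up 57% of the stretching of the two forming bonds in the imaginary mode. As a measure of progress, N1-C7 has made 37% of its change in bond order at the transition state, and N5-C9 has made 31% of its change in bond order. By this measure, the guess that N5-C9 would be the more advanced bond does not hold. The two forming bonds have made 34% of their change in bond order on average. The blind forecast that the transition state would be early holds: the saddle point is early.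

Now we come to the energies, and energies are given in electronic energy at PBE0-D3(BJ)/def2-TZVP//B3LYP-D3(BJ)/def2-SVP in the gas phase and a barrier is counted from the separated molecules, unless something else is named. From the separate molecules to the ring, the step has a -34.1 kcal/mol reaction energy at PBE0-D3(BJ)/def2-TZVP//B3LYP-D3(BJ)/def2-SVP in the gas phase, in electronic energy, between the separate, relaxed molecules of the two sides. What does it take to bring the partners to the saddle point? The electronic distortion energy of partner B at B3LYP-D3(BJ)/def2-SVP in the gas phase, 9.1 kcal/mol, is smaller than that of partner A, 19.4 kcal/mol. Once distorted, the partners meet with an electronic interaction energy of -20.7 kcal/mol between the two distorted partners at the transition state at B3LYP-D3(BJ)/def2-SVP in the gas phase. The 19.4 kcal/mol of electronic energy to distort partner A, the 9.1 kcal/mol of electronic energy to distort partner B and the electronic interaction energy of -20.7 kcal/mol between them add up to the barrier of 7.8 kcal/mol in electronic energy above the separated molecules at B3LYP-D3(BJ)/def2-SVP in the gas phase.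

Next we change the surroundings of the two molecules. At B3LYP-D3(BJ)/def2-SVP, in electronic energy, the SMD (solvation model based on density) continuum model of toluene in place of the gas phase moves the barrier, counted from the separated molecules, by 0.0 kcal/mol: the two values count as about the same. At B3LYP-D3(BJ)/def2-SVP, in electronic energy, the SMD (solvation model based on density) continuum model of acetonitrile in place of the gas phase raises the barrier, counted from the separated molecules, by 1.3 kcal/mol.

The last question on the board is how high the climb stands. Level after level on the same structures (the saddle point and the minima on both sides, from B3LYP-D3(BJ)/def2-SVP), the barrier in electronic energy above the separated molecules in the gas phase reads 7.8 kcal/mol at B3LYP-D3(BJ)/def2-SVP, 14.4 kcal/mol at B3LYP-D3(BJ)/def2-TZVP, 18.6 kcal/mol at M06-2X/def2-TZVP, 14.7 kcal/mol at ωB97X-D/6-311+G(d,p) and 13.8 kcal/mol at PBE0-D3(BJ)/def2-TZVP. The blind forecast of 19.0 kcal/mol for the barrier in electronic energy above the separated molecules at PBE0-D3(BJ)/def2-TZVP//B3LYP-D3(BJ)/def2-SVP in the gas phase came out 5.2 kcal/mol too high.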